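`C[B:6](C)[CH2:1][C:9](c1ccc(C#N)cc1)=[O:4]`

B6 carries two methyl groups and is bonded to C1, a methylene carbon. C1 is joined to the carbonyl carbon C9, which holds O4 and a para-cyanophenyl ring. The cyano group sits para to C9 on that ring. The step as drawn: `C[B:6](C)[CH2:1][C:9](c1ccc(C#N)cc1)=[O:4]>>C[B:6](C)[O:4][C:9](c1ccc(C#N)cc1)=[CH2:1]`. As drawn, from left to right, this step is a 1,3-shift of boron from carbon to oxygen in an alpha-boryl ketone. On the right-hand side O4 sits between B6 and C9, and C1 is a methylene end with no boron on it. B6-O4 forms and B6-C1 breaks, while C9-O4 drops to a single bond and C1-C9 rises to a double bond.

From these structures one would expect the lone pairs of O4 to reach for the electron-deficient B6 first. The forecaster reasoned that B6-O4 would therefore change before B6-C1. The forecaster argued that the boron-oxygen bond gained would be stronger than the boron-carbon bond lost, and that the conjugated enol ether would add to this. The forecaster concluded that the step should run markedly downhill, which should put the transition state early. The forecaster thought that the cyano group would make O4 a poorer donor and would also help C1 carry negative character, and that the two effects would largely cancel. The forecaster guessed a definite figure for the barrier of such a facile shift. Nothing in the structures should hint at an intermediate, so the path would run in a single stage through one transition state.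

For these notes, energies are given in electronic energy at B3LYP-D3(BJ)/def2-SVP in the gas phase, unless something else is named, and a barrier is counted from the minimum at the reactant end of the path. Likewise, bond orders are Wiberg bond orders in the IAO basis and charges are IAO charges.

Start at the boron, with B6-O4 and B6-C1: at 1% of the stretch of the path in which the bonds change the electronic energy at B3LYP-D3(BJ)/def2-SVP in the gas phase is 2.8 kcal/mol above the minimum at the reactant end of the path, with B6-O4 at 2.30 Å (bond order 0.14), B6-C1 at 1.62 Å (0.92).

Where does the transition state lie? The transition state comes at 41% of the stretch of the path in which the bonds change. On its position, the blind forecast that the transition state would be early does not hold: judged by how far the bond changes have come at the transition state, 50% on average (under 40% early, over 60% late), the transition state is central; the per cent of the stretch says where it lies on the way, which is another measure.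

Do B6-O4 and B6-C1 change together or one after the other? B6-O4 reaches half of its change at 36% of the stretch of the path in which the bonds change, and B6-C1 reaches half of its change at 43% of that stretch. At the transition state, B6-O4 is further along than B6-C1. The blind forecast that B6-O4 would change before B6-C1 along the path has the numbers leaning for it: they put B6-O4 ahead, though not by enough on every measure for a firm call.

How high is the climb to that transition state? The calculation gives a barrier in electronic energy above the minimum at the reactant end of the path at ωB97M-V/def2-TZVP//B3LYP-D3(BJ)/def2-SVP in the gas phase that comes to 7.6 kcal/mol. Next to it stands a barrier in electronic energy above the minimum at the reactant end of the path at B3LYP-D3(BJ)/def2-SVP in the gas phase that comes to 8.6 kcal/mol. The blind forecast of 14.0 kcal/mol for the barrier in electronic energy above the minimum at the reactant end of the path at B3LYP-D3(BJ)/def2-SVP in the gas phase lies 5.4 kcal/mol over the calculated value.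

Then B6-O4 and B6-C1 once more: at 99% of the stretch of the path in which the bonds change the electronic energy at B3LYP-D3(BJ)/def2-SVP in the gas phase is 11.6 kcal/mol below the minimum at the reactant end of the path, with B6-O4 at 1.40 Å (bond order 1.07), B6-C1 at 2.84 Å (0.02).

The point at 99% of that stretch is not the path's end: its energy stands 7.4 kcal/mol above the minimum at the product end of the path. In the calculation the step has a reaction energy of -19.0 kcal/mol in electronic energy between the minima at the two ends of the path at B3LYP-D3(BJ)/def2-SVP in the gas phase.

How many stages does the path run through? The blind forecast that the path would run in one stage holds: the path has a single stage.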